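`C[C:2]1=[C:11](C2CCC2)[CH2:9][CH:6]=[CH:8][CH2:10]1`

Notes to self: a methyl group sits on C2 and a cyclobutyl group on C11, and these two substituted ring carbons stand right next to the reacting ring carbons, C2 beside C10 and C11 beside C9: `C[C:2]1=[C:11](C2CCC2)[CH2:9][CH:6]=[CH:8][CH2:10]1>>C[c:2]1[c:11](C2CCC2)[cH:9][cH:6][cH:8][cH:10]1.[H][H]`. The step drawn here, read from left to right, is a loss of dihydrogen from a cyclohexa-1,4-diene to an arene. The reactant `C[C:2]1=[C:11](C2CCC2)[CH2:9][CH:6]=[CH:8][CH2:10]1` is a six-membered ring with C11-C2 and C8-C6 as its double bonds. C9 links C11 to C6, and C10 links C2 to C8; both are methylene carbons, C9 carrying H9 and C10 carrying H10. C6 and C8 each bear one hydrogen and no substituent. Two bonds break, C9-H9 and C10-H10, and one forms, H9-H10, joining the two hydrogens into dihydrogen `[H][H]`. In the product `C[c:2]1[cH:10][cH:8][cH:6][cH:9][c:11]1C1CCC1` the ring is a benzene ring: C9-C11, C9-C6, C2-C10 and C10-C8 gain double-bond character, and C9 and C10 now bear one hydrogen each. On geometries from B3LYP-D3(BJ)/def2-SVP throughout: electronic energies in the gas phase, with barriers from the reactant at its lowest located minimum. This step's barrier is 49.6 kcal/mol at M06-2X/def2-TZVP and 48.7 kcal/mol at ωB97M-V/def2-TZVP: it moves by -0.9 kcal/mol. The 100 steps of its class computed alike show -0.8 kcal/mol in the median for that change, eight of ten between -1.0 kcal/mol and -0.4 kcal/mol: this step lies inside that span. What to allow for on a next step of this class computed alike: 0.4 kcal/mol around the barrier at M06-2X/def2-TZVP with the class's median added, as in eight of ten or more of these steps. Left as it stands, this step's 49.6 kcal/mol at M06-2X/def2-TZVP lies 0.9 kcal/mol from its barrier at ωB97M-V/def2-TZVP; once the median is added the distance is 0.1 kcal/mol (the sum: 48.8 kcal/mol): within the allowance. This step does not belong to the 100 steps counted.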